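Question: which bonds change, and between which atoms, in the step `COC(=O)[C:2]1=[C:5](c2ccncc2)[C@@H:4]2O[C@H:6]1[CH:9]=[CH:7]2>>COC(=O)[c:2]1[c:5](-c2ccncc2)[cH:4]o[cH:6]1.[CH:7]#[CH:9]`? As drawn, from left to right, this step is a retro-Diels-Alder loss of an alkyne from a 7-oxanorbornadiene to a furan.

Two bonds have to break, C4-C7 and C6-C9, and every other change is one of bond order between atoms already joined. The reactant is a bicycle with C4 and C6 as its bridgeheads, each bearing one hydrogen. Three bridges link these two atoms: the ring oxygen, the two-carbon unit C5 and C2, and the two-carbon unit C7 and C9. Each carbon bridge holds a double bond. The oxygen bridge closes two five-membered rings, one through C5 and C2 and one through C7 and C9, and the two carbon bridges make up a six-membered ring with C4 and C6. C2 bears the methyl ester group, attached through its carbonyl carbon. C5 bears a pyridine ring, joined through the ring carbon para to its nitrogen. C7 and C9 bear one hydrogen each, and that bridge carries no other group.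

C4-C7 breaks at one bridgehead and C6-C9 breaks at the other, and the unsubstituted bridge leaves the bicycle. C9-C7 rises to a triple bond. C4-C5 and C2-C6 rise to double bonds, and C5-C2 drops to a single bond. New in `COC(=O)[c:2]1[cH:6]o[cH:4][c:5]1-c1ccncc1` is the furan ring: the five-membered ring through the oxygen, C4, C5, C2 and C6 now carries two ring double bonds, and its oxygen stands between C4 and C6, each with its hydrogen. Beside it stands ethyne, `C#C`, with one hydrogen on each carbon.

In this class one molecule passes through the saddle point; level, geometries and harmonic frequencies: B3LYP-D3(BJ)/def2-SVP, gas phase; both barriers count from the reactant at its lowest located minimum. Added here is the change in zero-point energy, the energy that a molecule's vibrations keep even at absolute zero. A correction of -3.6 kcal/mol leads from 39.6 kcal/mol in electronic energy to 36.0 kcal/mol with zero-point energy. 196 reactions of the class are counted: their median correction is -2.9 kcal/mol, and four of five run from -3.4 kcal/mol to -2.3 kcal/mol. For a further reaction of the class: its electronic barrier less 2.9 kcal/mol, margin 0.6 kcal/mol: enough in at least four of five counted reactions. For this reaction the median correction gives 36.7 kcal/mol, the computed barrier 36.0 kcal/mol: a gap of 0.7 kcal/mol, outside the margin.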